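`CC[N+:3](=[CH2:7])[O-:6].FC(F)(F)C[C:2]#[CH:5]>>CC[N:3]1[CH2:7][C:2](CC(F)(F)F)=[CH:5][O:6]1`

`COC(=O)C[N+:3](=[CH2:7])[O-:6].FC(F)(F)C[C:2]#[CH:5]>>COC(=O)C[N:3]1[CH2:7][C:2](CC(F)(F)F)=[CH:5][O:6]1`

The pair shown is made of two reactions of a single class: each time, from left to right as drawn, a 1,3-dipolar cycloaddition of a nitrone to an alkyne.

In the ethyl member and the (methoxycarbonyl)methyl member alike, the alkyne on the left-hand side is one molecule, `[CH:5]#[C:2]CC(F)(F)F`, with the triple bond C2-C5, hydrogen on C5 and a trifluoroethyl group on C2. Its partner on that side is a nitrone in each member: the methylene carbon C7 is double-bonded to N3, N3 carries the formal positive charge, and the O6 bonded to it carries the formal negative charge. The right-hand side is one neutral molecule in each member, with a ring of five atoms running N3, C7, C2, C5, O6 and back to N3. Two bonds of that ring are absent from the left-hand side: C7-C2 forms between the methylene carbon and the alkyne carbon bearing the trifluoroethyl group, and O6-C5 forms between the oxygen and the alkyne carbon bearing hydrogen. No pair of bonded atoms is parted. C7-N3 drops to a single bond, C2-C5 is a double bond on the right-hand side, and the two formal charges are gone. The one group that is changed sits on N3, on both sides of each reaction: an ethyl group in the ethyl member, a (methoxycarbonyl)methyl group in the (methoxycarbonyl)methyl member. It is bonded through a methylene carbon directly to an atom whose bonds change. One atom along from that methylene carbon stands the terminal methyl carbon in the ethyl member and the ester carbon in the (methoxycarbonyl)methyl member.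

In the solvent model no structure is relaxed again: reactants and products stand as optimised in the gas phase; neither the kind of energy nor the level changes: each number is an electronic reaction energy at B3LYP-D3(BJ)/def2-SVP; two reaction energies within 1.0 kcal/mol of each other are too close to call; otherwise the more negative one is named as the lower; both reaction energies are defined alike: the difference between the separate, relaxed molecules of the two sides, with the left-hand side subtracted.

In the gas phase, -52.1 kcal/mol is computed as the reaction energy of the ethyl member, -56.3 kcal/mol as that of the (methoxycarbonyl)methyl member; the difference comes to 4.2 kcal/mol, and the lower value belongs to the (methoxycarbonyl)methyl member.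

Taken in a conductor-like polarizable continuum model of toluene, the reaction energy is -49.4 kcal/mol in the ethyl member's case and -53.3 kcal/mol in the (methoxycarbonyl)methyl member's: a difference of 3.9 kcal/mol, and the (methoxycarbonyl)methyl member lies lower.

Run the (methoxycarbonyl)methyl member's reaction forwards and the ethyl member's backwards, on paper: the energy of that exchange is the (methoxycarbonyl)methyl member's reaction energy less the ethyl member's.

From the gas phase to the conductor-like model of toluene, +2.7 kcal/mol is the shift of the ethyl member's reaction energy and +3.0 kcal/mol that of the (methoxycarbonyl)methyl member's: the difference goes from -4.2 kcal/mol to -3.9 kcal/mol, a change of 0.3 kcal/mol.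

The count for this class covers 482 pairs built from 461 reactions: signs aside, the median is 2.9 kcal/mol for a reaction energy's shift and 0.2 kcal/mol for a difference's change, and 0.5 kcal/mol bounds the change in eight pairs out of ten; ranking is possible in the gas phase for 315 pairs: in the conductor-like model of toluene the ranking comes out the same in 299, opposite in none, too close to call in 16; this pair was itself counted for the class.

Looking ahead to the next pair of this class, take the difference as it stands in the gas phase and use that value in the conductor-like model of toluene: eight pairs out of ten stay within 0.5 kcal/mol; in 299 of the 315 ranked pairs the lower member stays the same; a difference changes by 0.2 kcal/mol in the median, a reaction energy on its own shifts by 2.9 kcal/mol: at least twice as much; the counts compare one setting with the other and give no verdict on the continuum model.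

Held against that rule, this pair's difference changes by 0.3 kcal/mol, within the rule's 0.5 kcal/mol; the (methoxycarbonyl)methyl member stays the lower member, in the gas phase and in the conductor-like model of toluene.

How often such an estimate holds was counted on some computed cases of the class; for further cases it may hold less often.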